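Fluorine is the only substituent here, and it appears twice. In `O=[C:8]=[CH:2]F`, C2 carries one fluorine and one hydrogen and is double-bonded to C8. C8 carries no substituent: its other double bond goes to its oxygen. In `FC=[C:5]=[O:4]`, C5 is the central carbon, double-bonded to O4 on one side and to an unlabelled carbon on the other. That unlabelled carbon carries the second fluorine and a hydrogen, so this fluorine stands next to a reacting atom and the other stands directly on one.

Both molecules are the same compound, fluoroketene, `O=C=CF`. They differ only in which atoms react: the terminal carbon and the central carbon in one molecule, the central carbon and the oxygen in the other.

Now the bonds. C2-C5 forms, joining the fluorine-bearing carbon of one molecule to the central carbon of the other. C8-O4 forms, joining the central carbon of the fluorine-bearing end's molecule to the other molecule's oxygen. C2-C8 drops to a single bond. C5-O4 drops to a single bond.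

The product is `O=[C:8]1[C@@H:2](F)/[C:5](=C\F)[O:4]1`, and it has a four-membered ring. Going round it, the atoms are C8, C2, C5 and O4, then back to C8. C8 keeps its own oxygen as an exocyclic carbonyl group, and O4 is now the ring oxygen between C8 and C5, so the ring is a lactone. The first fluorine stays on C2, now a ring carbon that also holds its hydrogen and is drawn as a stereocentre. The second fluorine stays on the unlabelled carbon, which is now the outer end of an exocyclic double bond at C5, drawn with a defined geometry.

This reaction's class has a card, which rests on 47 reactions of our own computing; each is, as drawn, a [2+2] cycloaddition of two ketenes to a 4-alkylidene beta-lactone (the diketene type), and has a path that joins its two ends; all of them pair two ketenes with at most one group each, and have a halogen as their varied group. Energies are electronic energies at ωB97M-V/def2-TZVP//B3LYP-D3(BJ)/def2-SVP in the gas phase; a barrier counts from the separated molecules. The card's median barrier is 13.7 kcal/mol, and eight of ten of its barriers lie between 9.3 kcal/mol and 18.6 kcal/mol. With each member left out in turn, the median of the others misses its barrier by 2.9 kcal/mol on the mean and comes within two kcal/mol for 40% of them. This reaction's own estimate, made without it, is 13.8 kcal/mol. The calculation gives a barrier of 8.0 kcal/mol. This barrier lies under the lower end of the span in which eight of ten of the card's barriers lie. The estimate is 5.8 kcal/mol too high; this miss is larger than the card's mean error, 2.9 kcal/mol. At the saddle point, C2-C5: between 1.64 Å and 1.92 Å in eight of ten of the card's reactions, 1.78 Å by the card's estimate, 1.92 Å in the calculation; C8-O4: between 2.35 Å and 2.60 Å in eight of ten of the card's reactions, 2.44 Å by the card's estimate, 2.56 Å in the calculation. Judged by how far the bond changes have come, the transition state is early.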